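Question: what is the barrier of the step below, and what happens to that number as the kind of energy, the level and the medium change?

The step, as drawn, is `C[Si](C)(C)C[Si:3](C)(C)[CH2:2][C:5]#[N:8]>>C[Si](C)(C)C[Si:3](C)(C)[N:8]=[C:5]=[CH2:2]`. Si3 carries two methyl groups, a methylene group that leads on to a trimethylsilyl group, and C2. C2 is a methylene carbon whose other neighbour is C5, the carbon of the cyano group, and the nitrogen of that group is N8. On the right of the arrow, Si3 stands on N8, and C2, C5 and N8 form a chain of two double bonds. Si3-N8 forms and Si3-C2 breaks in the same step. C2-C5 rises to a double bond, and C5-N8 drops to a double bond.

The step drawn here, read from left to right, is a 1,3 shift of silicon from carbon to nitrogen in alpha-silyl nitriles.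

How high is the saddle point between these two ends? How far does that figure move with the kind of energy, with the level and with the medium? Where does the step end?

For the numbers, what follows is electronic energy at ωB97M-V/def2-TZVP on geometries from B3LYP-D3(BJ)/def2-SVP in the gas phase, with each barrier counted from the reactant at its lowest located minimum, wherever nothing else is named. The calculation finds a 51.2 kcal/mol barrier at ωB97M-V/def2-TZVP//B3LYP-D3(BJ)/def2-SVP in the gas phase, in electronic energy, above the reactant at its lowest located minimum.

Zero-point energy comes in next, and the step has a 50.1 kcal/mol barrier at ωB97M-V/def2-TZVP//B3LYP-D3(BJ)/def2-SVP in the gas phase, in electronic energy with zero-point energy, above the reactant at its lowest located minimum. Enthalpy is the next kind, with a 49.6 kcal/mol barrier at ωB97M-V/def2-TZVP//B3LYP-D3(BJ)/def2-SVP in the gas phase, in enthalpy, above the reactant at its lowest located minimum. Free energy comes after it, with a 51.1 kcal/mol barrier at ωB97M-V/def2-TZVP//B3LYP-D3(BJ)/def2-SVP in the gas phase, in free energy (harmonic, 1 atm), above the reactant at its lowest located minimum.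

The treatment of low modes after Grimme gives each vibration an entropy between that of a harmonic oscillator and that of a free rotor, closer to the rotor the softer the vibration, while zero-point energy and enthalpy stay harmonic. With this treatment the step has a 50.9 kcal/mol barrier at ωB97M-V/def2-TZVP//B3LYP-D3(BJ)/def2-SVP in the gas phase, in free energy (low modes after Grimme, 1 atm), above the reactant at its lowest located minimum.

The standard state comes next, and the harmonic treatment has a 51.1 kcal/mol barrier at ωB97M-V/def2-TZVP//B3LYP-D3(BJ)/def2-SVP in the gas phase, in free energy (harmonic, 1 M), above the reactant at its lowest located minimum. With the low modes after Grimme, the same state gives a 50.9 kcal/mol barrier at ωB97M-V/def2-TZVP//B3LYP-D3(BJ)/def2-SVP in the gas phase, in free energy (low modes after Grimme, 1 M), above the reactant at its lowest located minimum.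

Now the level of theory. On the geometries optimised at B3LYP-D3(BJ)/def2-SVP, the saddle point's and those of the minima on both sides, the barrier in electronic energy above the reactant at its lowest located minimum in the gas phase comes to 53.7 kcal/mol at B3LYP-D3(BJ)/def2-SVP, 54.7 kcal/mol at B3LYP/6-31G(d), 52.7 kcal/mol at M06-2X/6-311+G(d,p), 50.2 kcal/mol at M06-2X/def2-TZVP and 51.2 kcal/mol at ωB97M-V/def2-TZVP. Taken one at a time, in electronic energy in the gas phase, the change from B3LYP-D3(BJ)/def2-SVP to B3LYP/6-31G(d)//B3LYP-D3(BJ)/def2-SVP moves the barrier, counted from the reactant at its lowest located minimum, by 1.0 kcal/mol: the two values count as about the same. Next, in electronic energy in the gas phase, the change from B3LYP-D3(BJ)/def2-SVP to M06-2X/def2-TZVP//B3LYP-D3(BJ)/def2-SVP lowers the barrier, counted from the reactant at its lowest located minimum, by 3.5 kcal/mol.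

The medium comes last, with two continuum models for each of two solvents. For the first solvent, going from the gas phase to a conductor-like polarizable continuum model of acetonitrile at B3LYP-D3(BJ)/def2-SVP, in electronic energy, raises the barrier, counted from the reactant at its lowest located minimum, by 1.8 kcal/mol. In the same way, going from the gas phase to the SMD (solvation model based on density) continuum model of acetonitrile at B3LYP-D3(BJ)/def2-SVP, in electronic energy, raises the barrier, counted from the reactant at its lowest located minimum, by 1.6 kcal/mol. For the second solvent, going from the gas phase to a conductor-like polarizable continuum model of toluene at B3LYP-D3(BJ)/def2-SVP, in electronic energy, moves the barrier, counted from the reactant at its lowest located minimum, by 1.0 kcal/mol: the two values count as about the same. Likewise, going from the gas phase to the SMD (solvation model based on density) continuum model of toluene at B3LYP-D3(BJ)/def2-SVP, in electronic energy, moves the barrier, counted from the reactant at its lowest located minimum, by 0.7 kcal/mol: the two values count as about the same.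

That leaves the end of the step. The step shows a reaction energy of 7.3 kcal/mol at B3LYP-D3(BJ)/def2-SVP in the gas phase, in electronic energy, between the minima at the two ends of the path. It has a reaction energy of 8.4 kcal/mol at ωB97M-V/def2-TZVP//B3LYP-D3(BJ)/def2-SVP in the gas phase, in electronic energy, between the minima at the two ends of the path.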